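Of the two new carbon-carbon bonds this step has to make, which one takes shape first? Start with the drawing: `O=[C:3]=[C:7](Cl)Cl.CC(C)(C)[C:9]#[C:1]C>>CC(C)(C)[C:9]1=[C:1](C)[C:7](Cl)(Cl)[C:3]1=O`. The step drawn here, read from left to right, is a [2+2] cycloaddition of a ketene with an alkyne to a cyclobutenone. Partner A is `O=[C:3]=[C:7](Cl)Cl`, which bears C3 and C7, and partner B is `C[C:1]#[C:9]C(C)(C)C`, which bears C1 and C9.

Look at what sits on the reacting atoms. C3 carries the oxygen, and C7 carries two chlorines. On the other molecule, C9 carries a tert-butyl group and C1 a methyl group. The drawn product is a four-membered ring that keeps the carbon-oxygen double bond. Two bonds form: C3-C9 joins the oxygen-bearing carbon to the tert-butyl end of the alkyne, and C7-C1 joins the carbon with the chlorines to the methyl end. C7-C3 drops to a single bond, and the triple bond between C9 and C1 ends up as a double bond in the ring.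

The drawing leaves several things open. Do the two new bonds take shape at one pace? Which partner hands over electrons on the way in? How high is the climb, and where does the step end?

Take the pace. The optimised transition state has 2.82 Å for C7-C1 and 1.79 Å for C3-C9 at the transition state. For comparison, the path ends with C7-C1 at 1.52 Å at the product end of the path and C3-C9 at 1.49 Å. The charges are IAO charges and the bond orders are of Wiberg's kind, in the IAO basis. Read that way, C7-C1 stands at 8% of its change in bond order at the transition state, and C3-C9 stands at 47% of its change in bond order. C3-C9 is further along than C7-C1 at the transition state. For the multiple bonds of the two partners, the same structure has a C7-C3 bond order of 1.46 at the transition state and a C9-C1 bond order of 2.28. The two forming bonds have made 28% of their change in bond order on average, and this is an early transition state.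

Now the electrons. Partner B has given up 0.34 e of charge at the transition state, and partner A has taken up 0.34 e of charge at the transition state. At the oxygen-bearing carbon, the calculation has 0.42 e on C3 at the reactant end of the path, beside 0.31 e on C3 at the transition state. At the methyl end of the alkyne, it has -0.07 e on C1 at the reactant end of the path, beside 0.09 e on C1 at the transition state.

That leaves the energy, which is what a chemist planning this reaction wants to see. The setting, unless another is named: free energy (harmonic, 1 M), B3LYP-D3(BJ)/def2-SVP, the gas phase, with a barrier measured from the complex of the two partners. The climb to the transition state comes out as a 13.5 kcal/mol barrier at B3LYP-D3(BJ)/def2-SVP in the gas phase, in free energy (harmonic, 1 M), above the complex of the two partners. And the end of the step? The path closes with a -48.0 kcal/mol reaction energy at B3LYP-D3(BJ)/def2-SVP in the gas phase, in free energy (harmonic, 1 M), between the minima at the two ends of the path.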